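`COc1ccc([C:4](=O)[O:7]/[C:8](C)=[N:2]/C)cc1>>COc1ccc([C:4](=O)[N:2](C)[C:8](C)=[O:7])cc1`

`C/[N:2]=[C:8](\C)[O:7][C:4](=O)C1CC1>>C[N:2]([C:8](C)=[O:7])[C:4](=O)C1CC1`

One class holds both reactions shown: taken from left to right as drawn, either one is a Mumm rearrangement.

The 4-methoxyphenyl member and the cyclopropyl member share the same four reacting atoms, N2, C8, O7 and C4, with a methyl group on N2 and a methyl group on C8. On the left-hand side of each reaction these atoms form a chain. C4 is a carbonyl carbon bonded to O7, O7 is bonded to C8, and C8 is joined to N2 by a double bond. On the right-hand side, N2 stands between two carbonyl carbons, C4 and C8, and O7 is the carbonyl oxygen on C8. In both members one bond forms and one breaks: N2-C4 forms, and O7-C4 breaks. C8-O7 rises to a double bond, and C8-N2 drops to a single bond.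

The one group that is changed is the substituent on C4: a 4-methoxyphenyl group in the 4-methoxyphenyl member and a cyclopropyl group in the cyclopropyl member. On each side of both reactions this group sits directly on C4, an atom whose bonds change, and a ring carbon provides the attachment. The cyclopropyl ring has three carbons. The ring of the 4-methoxyphenyl group has six, with the methoxy group on the ring position opposite the point of attachment.

For both members the reaction energy is taken between the reactant and the product, each at its lowest located minimum, right-hand side less left-hand side; the level B3LYP-D3(BJ)/def2-SVP and the gas phase are common to the four reaction energies; a difference of 1.0 kcal/mol or less is too close to call; above that, the lower reaction energy is the more negative or less positive one; the structures of reactants and products were optimised once, at B3LYP-D3(BJ)/def2-SVP, and their harmonic frequencies come from that level too; free energy is meant at 298.15 K, with each molecule as an ideal gas at 1 atm.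

In electronic energy the reaction energy of the 4-methoxyphenyl member is -15.8 kcal/mol and that of the cyclopropyl member -18.6 kcal/mol, so that the cyclopropyl member lies 2.8 kcal/mol lower.

Taken in free energy, the reaction energy is -14.0 kcal/mol in the 4-methoxyphenyl member's case and -17.6 kcal/mol in the cyclopropyl member's, so that the cyclopropyl member lies 3.6 kcal/mol lower.

The difference, the cyclopropyl member's reaction energy less the 4-methoxyphenyl member's, is itself a reaction energy: that of a formal exchange, the cyclopropyl member's reaction run forwards and the 4-methoxyphenyl member's run backwards.

Between electronic energy and free energy the shifts in reaction energy are +1.8 kcal/mol for the 4-methoxyphenyl member, +1.0 kcal/mol for the cyclopropyl member; the difference was -2.8 kcal/mol and becomes -3.6 kcal/mol: a change of 0.8 kcal/mol.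

The count for this class covers 136 pairs built from 109 reactions: the median sizes are 1.6 kcal/mol for the shift of a reaction energy and 0.6 kcal/mol for the change of a difference; in eight pairs out of ten the change stays at 1.0 kcal/mol or less; for the 96 pairs that can be ranked in electronic energy, the ranking in free energy is the same in 91, reversed in none and too close to call in 5; this pair was itself counted.

Looking ahead to the next pair of this class, estimate the difference in free energy by the one in electronic energy; eight times out of ten the two lie within 1.0 kcal/mol; in 91 of the 96 ranked pairs the lower member stays the same; the 0.6 kcal/mol of a difference compares with 1.6 kcal/mol for a reaction energy on its own: at least double; what is measured is the change of the kind of energy, not the error of the harmonic treatment.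

The rule, applied to this pair, misses by 0.8 kcal/mol, within the 1.0 kcal/mol allowed; the cyclopropyl member stays the lower member, in electronic energy and in free energy.

How often such an estimate holds was counted on some computed cases of the class; for further cases it may hold less often.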